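A forecaster who is handed only drawn structures can see connectivity and nothing about energy or distance. In this case the drawing is `CC(C)(C)[N:1]=[N+:9]=[N-:5].C/[CH:7]=[CH:2]/C=O>>CC(C)(C)[N:1]1[N:9]=[N:5][C@H:2](C=O)[C@H:7]1C`, and partner A is `CC(C)(C)[N:1]=[N+:9]=[N-:5]`, which bears N1, N5 and N9, and partner B is `C/[CH:7]=[CH:2]/C=O`, which bears C2 and C7. In partner A a tert-butyl group stands on N1, N9 is the middle nitrogen and N5 is the terminal one. In partner B a methyl group stands on C7 and the aldehyde group on C2. The list of changing bonds was also given: N1-C7 forms and N5-C2 forms, so a five-membered ring of three nitrogens and two carbons is closed in the product. The level of theory, the medium and the s-cis label of the path, which tells how the aldehyde group is turned against the C2-C7 double bond, were known as well. No energy, no bond length and no bond order was available.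

From this the forecaster reasoned toward a barrier along three lines. It thought that the orbital gap between the two molecules would be wide. It expected the tert-butyl group on N1 and the methyl group on C7 to get in each other's way. It reasoned that uniting two molecules into one should add an entropic cost to the free energy. On the geometry, the forecaster mistook N5 for the nucleophilic end of the three-nitrogen unit, which in an azide is the substituted nitrogen N1, and it expected N5 to bind tightly to the carbon that bears the aldehyde group. The N5-C2 contact should therefore be the shorter of the two at the saddle point. The N1-C7 contact, flanked by the two alkyl groups, was expected to be the longer one. The forecaster argued that both contacts would still stand above their final lengths with the ring partly closed, and it concluded that the transition state would be neither early nor late but central.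

The optimised saddle point can be taken bond by bond; its reacting atoms form a ring of five atoms. On the side of the alkyl groups it has N1-C7 measuring 2.01 Å at the transition state, against N1-C7 measuring 1.48 Å at the product end of the path. The blind forecast of 2.30 Å for N1-C7 at the transition state is 0.29 Å longer than the calculated value. On the aldehyde side the structure shows N5-C2 measuring 2.24 Å, and the path ends with N5-C2 measuring 1.49 Å at the product end of the path. For this second contact, the blind forecast of 2.10 Å for N5-C2 at the transition state is 0.14 Å shorter than the calculated value and counts as a hit. The guess that N5-C2 would be the shorter of the two contacts, however, does not hold.

How far the electronic reorganisation has gone is a separate question from distance, and it needs a convention: bond orders are Wiberg bond orders in the IAO basis and charges are IAO charges, at B3LYP-D3(BJ)/def2-SVP. By that count N1-C7 has covered 44% of the way to its product bond order at the transition state, and N5-C2 has covered 32% of the way to its product bond order. On average the two forming bonds stand at 38% of their change in bond order, and the calculation assigns a synchronicity of 0.84 at the transition state. As to where the saddle point lies on the path, the blind forecast that the transition state would be central does not hold: the saddle point is early.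

The energies remain, and here too the convention comes before the number: barriers are counted from the complex of the two partners; unless something else is named they are given in free energy (harmonic, 1 atm), in the gas phase, at ωB97M-V/def2-TZVP//B3LYP-D3(BJ)/def2-SVP. A decomposition of the electronic energy is available for the two distorted molecules. Bending partner A into its shape at the saddle point requires an electronic distortion energy of partner A of 21.0 kcal/mol at B3LYP-D3(BJ)/def2-SVP in the gas phase. Partner B requires an electronic distortion energy of partner B of 10.6 kcal/mol at B3LYP-D3(BJ)/def2-SVP in the gas phase. Against these costs stands an electronic interaction energy of -21.7 kcal/mol between the two distorted partners at the transition state at B3LYP-D3(BJ)/def2-SVP in the gas phase. The quantity that the forecaster was asked for is of another kind and counted from another starting point. For it the calculation yields a barrier in free energy (harmonic, 1 atm) above the complex of the two partners at ωB97M-V/def2-TZVP//B3LYP-D3(BJ)/def2-SVP in the gas phase that comes to 23.7 kcal/mol. In terms of height, the blind forecast of 27.0 kcal/mol for the barrier in free energy (harmonic, 1 atm) above the complex of the two partners at ωB97M-V/def2-TZVP//B3LYP-D3(BJ)/def2-SVP in the gas phase lies 3.3 kcal/mol over the calculated value.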